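Exam question: which bonds change between the two sides of the step `CC(=O)[CH:2]=[N+:4]=[N-:5].[CH2:9]=[S:6]>>CC(=O)[C@@H:2]1[N:4]=[N:5][CH2:9][S:6]1`? C2 of `CC(=O)[CH:2]=[N+:4]=[N-:5]` carries an acetyl group and one hydrogen, and N4 and N5 form the diazo end beside it, with a formal plus charge on N4 and a formal minus charge on N5. C9 of `[CH2:9]=[S:6]` is a methylene end, double-bonded to S6. The step drawn here, read from left to right, is a 1,3-dipolar cycloaddition of a diazo compound to a thiocarbonyl group. The left side holds two separate molecules, a diazo ketone and thioformaldehyde, and the right side holds one, `CC(=O)[C@@H:2]1[N:4]=[N:5][CH2:9][S:6]1`, a five-membered ring of C2, S6, C9, N5 and N4 with the acetyl group on C2. Two bonds are new on the product side: C2-S6 joins the carbon of the diazo unit to sulfur, and N5-C9 joins the terminal nitrogen to the methylene carbon. The double bond C2-N4 drops to a single bond, and the double bond S6-C9 drops to a single bond. The formal charges on N4 and N5 are gone. C2 is a stereocentre in the product, drawn as one configuration. In this class two molecules become one; the level is B3LYP-D3(BJ)/def2-SVP in the gas phase, for geometries and harmonic frequencies too; the two reaction energies told here are taken between the separate, relaxed molecules of the two sides, as the product side's energy less the reactant side's. This step's reaction energy: -27.1 kcal/mol in electronic energy, -22.6 kcal/mol with zero-point energy; the correction is +4.5 kcal/mol. Every vibration keeps some energy even at absolute zero, its zero-point energy; where two molecules join, part of their translation and rotation turns into new vibrations, which add to the product side's zero-point energy. Over all 22,029 computed steps in which two molecules become one, whatever their class, none larger than 28 non-hydrogen atoms, +4.5 kcal/mol is the median correction, and from +3.4 kcal/mol to +5.6 kcal/mol lie four in five; for a similar step of a class not counted here: add 4.5 kcal/mol to its electronic reaction energy; margin 1.1 kcal/mol. That margin comes from the classes counted, most of them cycloadditions, and holds less often outside them. Within the class, over 71 counted steps, the correction has its median at +4.0 kcal/mol; +3.4 kcal/mol to +4.7 kcal/mol holds four of five; this step lies inside that range. The reaction energy with zero-point energy of a further step of this class is estimated by its electronic reaction energy plus 4.0 kcal/mol, the margin being 0.7 kcal/mol, as far as that range reaches from the median; neither margin says how accurate a reaction energy is at this level: each measures the spread of the correction. On this step the rule by the count of molecules gives -22.6 kcal/mol, which is the computed value to the tenth. With the class's median instead, -27.1 kcal/mol plus 4.0 kcal/mol makes -23.1 kcal/mol, 0.5 kcal/mol away from the computed -22.6 kcal/mol, inside the class's margin of 0.7 kcal/mol; here the coarser rule comes nearer.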